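In `C/[CH:8]=[CH:5]/[CH:7]=[CH:9]/Cl.Fc1c(F)c(F)c(C[CH:4]=[O:1])c(F)c1F>>C[C@@H:8]1[CH:5]=[CH:7][C@H:9](Cl)[O:1][C@@H:4]1Cc1c(F)c(F)c(F)c(F)c1F`, a methyl group sits on C8 and a chlorine atom on C9, the two ends of the diene, while the aldehyde carbon C4 carries a methylene group that links it to a pentafluorophenyl ring. Between C8 and C9 stand C5 and C7, each with one hydrogen. As drawn, from left to right, this step is a hetero-Diels-Alder reaction of a diene with a heterodienophile. Two bonds must form, C8-C4 and C9-O1. C8-C5, C7-C9 and C4-O1 each drop to a single bond, while C5-C7 rises to a double bond. The product is a six-membered ring that holds O1, with the chlorine atom on the carbon next to O1. At the transition state, on this endo path, the reacting atoms form a ring of six atoms.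

From the structures one would expect a carbonyl group to be a weaker partner than an alkene. The forecaster reasoned that trading the carbon-oxygen pi bond for a sigma bond returns less energy than in the all-carbon case; that exchange should leave the step clearly downhill but less so than an all-carbon reaction. The forecaster thought that the pentafluorophenyl ring should pull density from the aldehyde through the methylene group and lower the barrier somewhat. Even so, the barrier of an uncatalysed step should be high.

How high the climb is comes next. The setting, unless another is named: electronic energy, ωB97M-V/def2-TZVP//B3LYP-D3(BJ)/def2-SVP, the gas phase, with a barrier measured from the separated molecules. The calculation gives a barrier that comes to 22.5 kcal/mol in electronic energy above the separated molecules at ωB97M-V/def2-TZVP//B3LYP-D3(BJ)/def2-SVP in the gas phase. The blind forecast of 27.0 kcal/mol for the barrier in electronic energy above the separated molecules at ωB97M-V/def2-TZVP//B3LYP-D3(BJ)/def2-SVP in the gas phase turned out 4.5 kcal/mol too high.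

That figure is only the first of several for the same saddle point. With the zero-point term, the step has a barrier that comes to 24.9 kcal/mol in electronic energy with zero-point energy above the separated molecules at ωB97M-V/def2-TZVP//B3LYP-D3(BJ)/def2-SVP in the gas phase. Enthalpy comes next, with a barrier that comes to 23.8 kcal/mol in enthalpy above the separated molecules at ωB97M-V/def2-TZVP//B3LYP-D3(BJ)/def2-SVP in the gas phase. The activation quantity that governs the rate of a step is the height of the saddle point at a stated temperature and standard state, with thermal motion counted in. Its first form here is a barrier that comes to 39.9 kcal/mol in free energy (harmonic, 1 atm) above the separated molecules at ωB97M-V/def2-TZVP//B3LYP-D3(BJ)/def2-SVP in the gas phase. The treatment of the low modes gives a barrier that comes to 40.6 kcal/mol in free energy (low modes after Grimme, 1 atm) above the separated molecules at ωB97M-V/def2-TZVP//B3LYP-D3(BJ)/def2-SVP in the gas phase. For the harmonic treatment, the change of standard state leaves a barrier that comes to 38.0 kcal/mol in free energy (harmonic, 1 M) above the separated molecules at ωB97M-V/def2-TZVP//B3LYP-D3(BJ)/def2-SVP in the gas phase. The same change in the low-mode treatment brings a barrier that comes to 38.7 kcal/mol in free energy (low modes after Grimme, 1 M) above the separated molecules at ωB97M-V/def2-TZVP//B3LYP-D3(BJ)/def2-SVP in the gas phase.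

The path then leads on to the product. The step closes with a -17.3 kcal/mol reaction energy in electronic energy between the minima at the two ends of the path at ωB97M-V/def2-TZVP//B3LYP-D3(BJ)/def2-SVP in the gas phase. The same path shows a -14.7 kcal/mol reaction energy in electronic energy between the minima at the two ends of the path at B3LYP-D3(BJ)/def2-SVP in the gas phase. The reaction has a -27.6 kcal/mol reaction energy in electronic energy between the separate, relaxed molecules of the two sides at ωB97M-V/def2-TZVP//B3LYP-D3(BJ)/def2-SVP in the gas phase. The blind forecast of -18.0 kcal/mol for the reaction energy in electronic energy between the separate, relaxed molecules of the two sides at ωB97M-V/def2-TZVP//B3LYP-D3(BJ)/def2-SVP in the gas phase turned out 9.6 kcal/mol too high.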